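What could the forecaster see? It had the drawn structures and the bonds that change, and it had no energy and no length. The step is drawn as `C[c:10]1[n:7][cH:1][cH:2][n:8][n:9]1.C[C:6](C)=[CH2:11]>>C[C@:10]12[N:7]=[CH:1][C@H:2]([N:8]=[N:9]1)[CH2:11][C:6]2(C)C`.

As drawn, from left to right, this step is a Diels-Alder reaction of an azine with an alkene.

Partner A is `C[c:10]1[n:7][cH:1][cH:2][n:8][n:9]1`, which bears C1, C2, N7, N8, N9 and C10, and partner B is `[CH2:11]=[C:6](C)C`, which bears C6 and C11.

In the six-membered ring of partner A the atoms run C10, N7, C1, C2, N8, N9 and back to C10. C10 carries a methyl group, while C1 and C2 each carry a hydrogen. In partner B, C6 carries two methyl groups and C11 is a methylene end. Two bonds form, C10-C6 and C2-C11. Three two-atom bridges then join C10 and C2 in the drawn product: N7 and C1, N9 and N8, C6 and C11. The two bridges made of ring atoms are drawn with double bonds, and the bridge from partner B with a single bond.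

What has to be settled from these drawings alone? One question is how the two contacts differ. From the structures one would expect C2-C11 to be the tighter contact, because a ring carbon bearing only hydrogen would meet an unsubstituted methylene end. The forecaster reasoned that the two methyl groups on C6 would push electron density toward C11. Three methyl groups would stand around C10-C6, and the forecaster expected that bond to stay long. It guessed a value for each of the two lengths on these grounds.

How high should the climb be? The forecaster judged this alkene and this ring to be a sluggish pair. It reasoned that the methyl group on C10 would add cost, and that uniting two molecules should add an entropic penalty. It guessed a value for the free-energy barrier from these considerations. What should the transition state look like? The forecaster judged that it would be central overall, since one bond should be well on its way and the other should have only started.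

Those are expectations, and each needs its number. Does anything lie between the two sides of the drawn step? The path runs in one stage. The crossing of that path carries a single imaginary frequency of 531i cm-1. How is that motion shared between the two new contacts? Of the stretching of the two forming bonds in the imaginary mode, C10-C6 makes up 30%, and of the stretching of the two forming bonds in the imaginary mode, C2-C11 makes up 70%.

How long are the contacts themselves? The optimised structure has C10-C6 measuring 2.34 Å at the transition state. The forecast of 2.55 Å for C10-C6 came out 0.21 Å too long. The other contact comes out as C2-C11 measuring 2.00 Å. The forecast of 2.15 Å for C2-C11 came out 0.15 Å too long, which counts as a hit. And where do these two bonds settle? The calculation ends the path with C10-C6 measuring 1.59 Å at the product end of the path and C2-C11 measuring 1.55 Å.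

Lengths alone leave open how much bonding exists at each contact, and that needs a definition: by bond order is meant the Wiberg bond order in the IAO basis, by charge the IAO charge, at B3LYP-D3(BJ)/def2-SVP. The computed structure has C10-C6 with a bond order of 0.30 at the transition state and C2-C11 with a bond order of 0.48. What of the bonds already present? Three of them read N9-N8 with a bond order of 1.62, N7-C1 with a bond order of 1.63 and C6-C11 with a bond order of 1.42. How far has each new bond come? C10-C6 stands at 34% of its change in bond order, and C2-C11 stands at 50% of its change in bond order. Between the two, the calculation has a synchronicity of 0.80 at the transition state. The two forming bonds have made 42% of their change in bond order on average at the transition state. On the look of the saddle point, the blind forecast that the transition state would be central holds: the saddle point is central.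

Which way does electron density travel between the partners? The orbitals come into it here: the gap from the HOMO of partner B to the LUMO of partner A at B3LYP-D3(BJ)/def2-SVP, 4.6 eV, is smaller than the gap from the HOMO of partner A to the LUMO of partner B at B3LYP-D3(BJ)/def2-SVP, 6.9 eV. Partner A has taken up 0.13 e of charge at the transition state, and partner B has given up 0.13 e of charge at the transition state.

That leaves the cost, and the energies need their terms: unless something else is named, an energy here is a free energy (low modes after Grimme, 1 M) at ωB97M-V/def2-TZVP on geometries from B3LYP-D3(BJ)/def2-SVP in the gas phase, and a barrier is counted from the separated molecules. How do the two sides of the drawn step compare? They stand apart by a reaction energy in free energy (low modes after Grimme, 1 M) between the separate, relaxed molecules of the two sides at ωB97M-V/def2-TZVP//B3LYP-D3(BJ)/def2-SVP in the gas phase that comes to 1.5 kcal/mol. Which partner pays for the deformation? The electronic distortion energy of partner A at B3LYP-D3(BJ)/def2-SVP in the gas phase, 23.8 kcal/mol, is larger than that of partner B, 15.4 kcal/mol. How do deformation and attraction combine? The 23.8 kcal/mol of electronic energy to distort partner A, the 15.4 kcal/mol of electronic energy to distort partner B and the electronic interaction energy of -20.5 kcal/mol between them add up to the barrier of 18.7 kcal/mol in electronic energy above the separated molecules at B3LYP-D3(BJ)/def2-SVP in the gas phase. What remains is the climb in free energy, and there the calculation arrives at a barrier of 36.5 kcal/mol in free energy (low modes after Grimme, 1 M) above the separated molecules at ωB97M-V/def2-TZVP//B3LYP-D3(BJ)/def2-SVP in the gas phase. The blind forecast of 34.0 kcal/mol for the barrier in free energy (low modes after Grimme, 1 M) above the separated molecules at ωB97M-V/def2-TZVP//B3LYP-D3(BJ)/def2-SVP in the gas phase came out 2.5 kcal/mol too low.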